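`[H]/[N:2]=[C:5](/[CH:3]=[C:9](C)C)[NH:8]C`

A methylamino group sits on C5 and two methyl groups sit on C9 in the step drawn as `[H]/[N:2]=[C:5](/[CH:3]=[C:9](C)C)[NH:8]C>>C[C:9](C)([CH:3]=[C:5]=[NH:2])[NH:8]C`. The bonds that change in this step: a carbon-nitrogen bond forms, a carbon-nitrogen bond breaks, a carbon-carbon single bond becomes a double bond and a carbon-carbon double bond becomes a single bond; the members of its class, steps that start from one molecule, drawn from two public data sets and recomputed here, share this pattern. Membership goes by the changing bonds and by which of them share an atom, not by what else the molecule bears; the largest member has 9 non-hydrogen atoms. Reactant and product are neutral isomers as drawn. The reactant is an amidine in which C5 is bonded to N2, N8 and C3. N2 is the imine nitrogen and bears one hydrogen. N8 bears one hydrogen and one methyl group. C3 bears one hydrogen, is singly bonded to C5 and is doubly bonded to C9. N8 has no bond to C9 in the reactant. In the step, N8-C9 forms and N8-C5 breaks. C9-C3 drops to a single bond, and C5-C3 rises to a double bond. At the saddle point, four of the five labelled atoms, N8, C9, C3 and C5, form a ring, and N2 lies outside it. The product is a ketenimine in which C5 bears double bonds to C3 and N2 and has no third neighbour. C9 now bears the methylamino group, two methyl groups and C3, all through single bonds. Both barriers count from the minimum at the reactant end of the path, at B3LYP-D3(BJ)/def2-SVP in the gas phase, with geometries and harmonic frequencies of that level; in this class one molecule passes through the saddle point. At absolute zero the vibrations still hold energy, the zero-point energy; its change up to the saddle point corrects the electronic barrier. This step's barrier goes from 59.8 kcal/mol in electronic energy to 57.8 kcal/mol with zero-point energy: by -2.0 kcal/mol. In the 165 steps counted for this class the median correction is -1.8 kcal/mol, four in five from -2.9 kcal/mol to -1.1 kcal/mol; this step's correction lies inside that range. With 1.8 kcal/mol taken off, the electronic barrier met the barrier with zero-point energy within 1.1 kcal/mol in at least four of five counted steps; the same serves for a further step of the class. Here: 58.0 kcal/mol with the median correction, 57.8 kcal/mol by the calculation: 0.2 kcal/mol apart, inside the margin.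

How often such an estimate holds was counted on some computed cases of the class; for further cases it may hold less often.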